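What stands on the atoms that react here, and which bonds change between them?

Start with the groups on the reacting atoms in the reaction as drawn: `C[C:1](=[O:2])[C:9](c1ncco1)=[C:7]=[O:10].CS(=O)(=O)/[N:5]=[CH:6]/C>>CS(=O)(=O)[N:5]1[C:7](=[O:10])[C:9](c2ncco2)=[C:1](C)[O:2][C@H:6]1C`. As drawn, from left to right, this step is a [4+2] cycloaddition of an alpha-oxoketene with an imine to a 2,3-dihydro-1,3-oxazin-4-one.

One molecule is the alpha-oxoketene. Its C1 is a ketone carbon that carries a methyl group and is double-bonded to O2. C1 is joined to C9, and C9 bears an oxazole ring, attached through the ring carbon that lies between the ring nitrogen and the ring oxygen. C9 is double-bonded to C7, the ketene carbon, and C7 is double-bonded to O10. The other molecule is the imine. Its N5 carries a methylsulfonyl group, its C6 carries a hydrogen and a methyl group, and a double bond joins N5 to C6.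

The product side holds one molecule with a six-membered ring. That ring runs N5, C7, C9, C1, O2, C6 and back to N5. Two new bonds close it: C7-N5 forms between the ketene carbon and the imine nitrogen, and O2-C6 forms between the ketone oxygen and the imine carbon. No bond is lost outright. C1-C9 rises to a double bond. O2-C1 drops to a single bond, C9-C7 drops to a single bond, and C6-N5 drops to a single bond. In the product, C1 is an alkene carbon bearing the methyl group and O2, and C9 is an alkene carbon bearing the oxazole ring and C7. C6 is a stereocentre, drawn with one configuration, and bears hydrogen, methyl, O2 and N5.

The geometries come from B3LYP-D3(BJ)/def2-SVP and stay the same at both levels; reaction energies are differences between the separate, relaxed molecules of the two sides; electronic energies in the gas phase are used throughout. From B3LYP-D3(BJ)/def2-SVP to ωB97M-V/def2-TZVP this step's reaction energy goes from -39.7 kcal/mol to -33.3 kcal/mol, a shift of +6.4 kcal/mol. Among the 40 steps counted for this class, the median shift is +5.5 kcal/mol, with eight of ten between +2.3 kcal/mol and +6.3 kcal/mol; this step, one of those counted, lies over that span. Given a further step of the class, add 5.5 kcal/mol to the value at B3LYP-D3(BJ)/def2-SVP, and the result estimates that step's reaction energy at ωB97M-V/def2-TZVP, usually to within 3.2 kcal/mol, as far as that span reaches from the median; what the margin covers is the shift's spread among the counted steps, not the error of either level. This step by the rule: -39.7 kcal/mol plus 5.5 kcal/mol comes to -34.2 kcal/mol, where ωB97M-V/def2-TZVP gives -33.3 kcal/mol, a gap of 0.9 kcal/mol, inside the margin; since the margin is the span's longer side, a step beyond the end nearer the median can still lie inside it.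

How often such an estimate holds was counted on some computed cases of the class; for further cases it may hold less often.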